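`C/[CH:8]=[CH:5]/[CH:4]=[CH2:7].O=C1OC[CH:6]=[CH:2]1>>C[C@H:8]1[CH:5]=[CH:4][CH2:7][C@H:6]2COC(=O)[C@@H:2]12`

`CS(=O)(=O)/[CH:8]=[CH:5]/[CH:4]=[CH2:7].O=C1OC[CH:6]=[CH:2]1>>CS(=O)(=O)[C@H:8]1[CH:5]=[CH:4][CH2:7][C@H:6]2COC(=O)[C@@H:2]12`

Read from left to right, both reactions drawn here are of one class: each is a Diels-Alder reaction.

The single change between the two structures is the group on C8: a methyl group in the methyl member, a methylsulfonyl group in the methylsulfonyl member. Each diene is an open chain of four carbons, C7, C4, C5 and C8, with double bonds at C7-C4 and C5-C8. C7 is a methylene end, and C8, at the other end, carries the varied group, attached through carbon in the methyl member and through sulfur in the methylsulfonyl member. The partner in both members is a five-membered unsaturated lactone. Its ring double bond C6-C2 joins C2, which is bonded to the carbonyl carbon, to C6, which is bonded to the ring methylene next to the ring oxygen. In both members two new bonds form, C7-C6 and C8-C2, so the varied group sits directly on an atom that gains a bond. As drawn, C7-C4, C5-C8 and C6-C2 each drop to a single bond, and C4-C5 rises to a double bond. Each product holds a new six-membered ring of C8, C5, C4, C7, C6 and C2, with its one double bond at C4-C5, fused through C6-C2 to the lactone ring. The varied group stays on C8, now a stereocentre bonded to C2.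

The two barriers have one kind of zero: the separated molecules; no structure is optimised anew for the other kind of energy: geometries and harmonic frequencies are those of B3LYP-D3(BJ)/def2-SVP; the level B3LYP-D3(BJ)/def2-SVP and the gas phase hold for every barrier here; gaps of 1.0 kcal/mol or less are left uncalled; the free energies are for 298.15 K, each molecule taken as an ideal gas at 1 atm; from two separated molecules a barrier in free energy also counts the free motion that is lost when the two move as one at the saddle point, which the electronic energy leaves out. In electronic energy the calculation gives 11.6 kcal/mol for the methyl member and 11.9 kcal/mol for the methylsulfonyl member: 0.3 kcal/mol apart, and so too close to call. In free energy one finds a barrier of 26.4 kcal/mol for the methyl member and of 28.1 kcal/mol for the methylsulfonyl member: the two lie 1.7 kcal/mol apart, and the methyl member has the lower barrier. The barriers move by +14.8 kcal/mol for the methyl member and by +16.2 kcal/mol for the methylsulfonyl member between electronic energy and free energy; taken as the methylsulfonyl member's barrier less the methyl member's, the gap is +0.3 kcal/mol in electronic energy and +1.7 kcal/mol in free energy, a move of 1.4 kcal/mol. Taking the counted pairs of the class together, 3,505 pairs of 3,749 reactions, a gap moves by 0.3 kcal/mol in the median where a barrier moves by 15.0 kcal/mol (sizes alone), and by 0.7 kcal/mol or less in eight pairs of ten; where the gap is called in electronic energy, in 2,051 pairs, the order holds in free energy in 1,832, turns in 1 and is too close to call in 218; this pair is one of those counted. Turning to a further pair of the class, the gap in free energy is usually found within 0.7 kcal/mol of the gap in electronic energy; a barrier by itself moves by 15.0 kcal/mol in the median, at least twice as far as a gap (0.3 kcal/mol); these numbers leave aside how near the harmonic treatment comes to the truth. Here the gap moves by 1.4 kcal/mol and so lies beyond the 0.7 kcal/mol that eight of ten keep; the order of the two is too close to call in electronic energy and called in free energy, with the methyl member the lower.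

How often such an estimate holds was counted on some computed cases of the class; for further cases it may hold less often.

With the geometries unchanged, a better level, ωB97M-V/def2-TZVP, gives electronic barriers of 19.1 kcal/mol for the methyl member and 21.4 kcal/mol for the methylsulfonyl member. By those values the methyl member has the lower barrier.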